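Start with the groups on and next to the reacting atoms, as drawn in `CC(=O)O[C:8]1=[C:6](C)[CH2:5][N:7]=[N:4][CH2:1]1>>CC(=O)O[C:8]([C:6](C)=[CH2:5])=[CH2:1].[N:7]#[N:4]`. The step drawn here, read from left to right, is a retro-Diels-Alder loss of dinitrogen from a 3,6-dihydropyridazine to a diene. C1 and C5 are both methylene carbons, each bonded to one ring nitrogen: C1 to N4, C5 to N7. Next to C1 stands C8, which carries the acetoxy group through its ester oxygen; next to C5 stands C6, which carries a methyl group. The reactant is a six-membered ring of four carbons and two nitrogens, with two double bonds, C6-C8 and N4-N7. Two bonds break, C1-N4 and C5-N7. C6-C8 drops to a single bond, while C5-C6 and C8-C1 each rise to a double bond. N4-N7 rises to a triple bond. The products are dinitrogen, from N4 and N7, and the open-chain diene with C1 and C5 as its methylene ends. The structures are the gas-phase ones throughout, and a solvent model is laid on them in single-point calculations; a barrier is counted from the reactant at its lowest located minimum; all barriers rest on electronic energies from B3LYP-D3(BJ)/def2-SVP. For this step a barrier of 13.6 kcal/mol in a conductor-like polarizable continuum model of acetonitrile stands beside one of 14.5 kcal/mol in the SMD (solvation model based on density) continuum model of acetonitrile, and the shift is +0.9 kcal/mol. Across the 345 steps counted in this class, this change of model moves the barrier by +0.7 kcal/mol in the median; +0.5 kcal/mol to +0.9 kcal/mol covers eight of ten steps; this step belongs to those counted and lies at the upper edge of that span. With a further step of the class in view, the class's rule gives that step's barrier in the SMD model of acetonitrile as the one in the conductor-like model of acetonitrile plus 0.7 kcal/mol; the margin on that is 0.2 kcal/mol (so far does the span reach from its median); that margin is on the change of model alone. Taking this step as the case, 13.6 kcal/mol plus 0.7 kcal/mol is 14.3 kcal/mol; the calculation in the SMD model of acetonitrile gives 14.5 kcal/mol, and that leaves 0.2 kcal/mol, inside the margin; without the 0.7 kcal/mol of the rule the gap is 0.9 kcal/mol.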